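`O=[C:2]1[CH:6]=[CH:8][C@@:7]1(F)c1ccco1`

The one position that changes in this series is the group on C7, and seven groups are tried there: 2-furyl, trifluoromethyl, 4-pyridyl, benzyl, difluoromethyl, ethyl and cyclopropyl. Everything else on the reactant stays put. As someone who makes molecules, I read a set like this the way I read a substrate scope: draw the skeleton once, then look at what hangs off the carbon where the action is.

Take the 2-furyl member: `O=[C:2]1[CH:6]=[CH:8][C@@:7]1(F)c1ccco1>>O=[C:2]=[CH:6]/[CH:8]=[C:7](\F)c1ccco1`. Each reactant is a four-membered ring with a ketone in it and one carbon-carbon double bond. Walk round the ring: C2 carries the carbonyl oxygen, C6 and C8 are the two carbons of the double bond, each with one hydrogen, and C7 is bonded to both C8 and C2. C7 also carries a fluorine and the group that varies. One bond breaks: C2-C7. Nothing forms between atoms that were apart, and the ring simply opens to a chain. In that chain C2-C6 rises to a double bond, C8-C7 rises to a double bond, and C6-C8 drops to a single bond. The 2-furyl product is `O=[C:2]=[CH:6]/[CH:8]=[C:7](\F)c1ccco1`: C2 has double bonds to both oxygen and C6, a ketene end, and C7 keeps its fluorine and its group at the other end of the chain. The same four bonds change in all seven members.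

What differs sits right on the bond that breaks. The group is attached to C7, one end of C2-C7, and it stays on that carbon in the open chain. As drawn, the seven fall into three sets. In the first set, a ring with double bonds of its own is joined to C7 through one of its carbons: 2-furyl in `O=[C:2]1[CH:6]=[CH:8][C@@:7]1(F)c1ccco1` and 4-pyridyl in `O=[C:2]1[CH:6]=[CH:8][C@:7]1(F)c1ccncc1`. The 2-furyl ring has five atoms, one of them oxygen; the 4-pyridyl ring has six, one of them nitrogen. In 2-furyl the oxygen is next to the attached carbon, and in 4-pyridyl the nitrogen sits opposite it. In the second set, the atom on C7 is a carbon bearing fluorines: three in trifluoromethyl, `O=[C:2]1[CH:6]=[CH:8][C@:7]1(F)C(F)(F)F`, and two plus a hydrogen in difluoromethyl, `O=[C:2]1[CH:6]=[CH:8][C@:7]1(F)C(F)F`. In the third set, the atom on C7 is a saturated carbon with carbon and hydrogen around it: ethyl in `CC[C@@]1(F)C=CC1=O`, benzyl in `O=C1C=C[C@]1(F)Cc1ccccc1` and cyclopropyl in `O=C1C=C[C@@]1(F)C1CC1`. In benzyl a methylene carbon carries a phenyl ring. In cyclopropyl the attached carbon belongs to a ring of three.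

A few questions are open. How high is the climb for each group? Where does each transition state sit between ring and chain, and how long is the breaking bond there? What is the energy between the two ends for each member?

Start with the climb. Unless something else is named, an energy here is an electronic energy at ωB97M-V/def2-TZVP on geometries from B3LYP-D3(BJ)/def2-SVP in the gas phase, and a barrier is counted from the minimum at the reactant end of the path. The lowest barriers in electronic energy above the minimum at the reactant end of the path at ωB97M-V/def2-TZVP//B3LYP-D3(BJ)/def2-SVP in the gas phase in the series are about the same: 32.5 kcal/mol for the 2-furyl member and 32.8 kcal/mol for the 4-pyridyl member. Both of those groups belong to the first set. From the fluorinated set, the calculation brings a barrier of 35.4 kcal/mol in electronic energy above the minimum at the reactant end of the path at ωB97M-V/def2-TZVP//B3LYP-D3(BJ)/def2-SVP in the gas phase for the trifluoromethyl member. The other fluorinated group comes in beside benzyl: the barrier in electronic energy above the minimum at the reactant end of the path at ωB97M-V/def2-TZVP//B3LYP-D3(BJ)/def2-SVP in the gas phase for the benzyl member, 37.2 kcal/mol, and that for the difluoromethyl member, 36.9 kcal/mol, are about the same. The remaining pair is ethyl and cyclopropyl, and here the barrier in electronic energy above the minimum at the reactant end of the path at ωB97M-V/def2-TZVP//B3LYP-D3(BJ)/def2-SVP in the gas phase for the ethyl member, 37.5 kcal/mol, is higher than that for the cyclopropyl member, 36.2 kcal/mol. The spread comes to a range of 5.0 kcal/mol between the lowest and the highest value of the barrier in electronic energy above the minimum at the reactant end of the path at ωB97M-V/def2-TZVP//B3LYP-D3(BJ)/def2-SVP in the gas phase in the series.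

Next, the place of the transition state on the way from ring to chain. One convention for what comes: bond orders are Wiberg bond orders in the IAO basis, at B3LYP-D3(BJ)/def2-SVP. Starting with the first set, the transition state of the 2-furyl member is late, and the transition state of the 4-pyridyl member is late. In the fluorinated set, the transition state of the trifluoromethyl member is late, and the transition state of the difluoromethyl member is late. For the third set, the transition state of the ethyl member is central, the transition state of the benzyl member is central, and the transition state of the cyclopropyl member is central.

How long is the breaking bond at these saddle points? The first set has C2-C7 at 2.13 Å at the transition state of the 2-furyl member and C2-C7 at 2.15 Å at the transition state of the 4-pyridyl member. The optimised structures of the fluorinated set have C2-C7 at 2.14 Å at the transition state of the trifluoromethyl member and C2-C7 at 2.14 Å at the transition state of the difluoromethyl member. In the third set the calculation has C2-C7 at 2.11 Å at the transition state of the ethyl member, C2-C7 at 2.11 Å at the transition state of the benzyl member and C2-C7 at 2.11 Å at the transition state of the cyclopropyl member.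

Now the energy between ring and open chain. The first set opens this part with a reaction energy of -8.6 kcal/mol in electronic energy between the minima at the two ends of the path at ωB97M-V/def2-TZVP//B3LYP-D3(BJ)/def2-SVP in the gas phase for the 2-furyl member. Beside it stands a reaction energy of -7.7 kcal/mol in electronic energy between the minima at the two ends of the path at ωB97M-V/def2-TZVP//B3LYP-D3(BJ)/def2-SVP in the gas phase for the 4-pyridyl member. The fluorinated set has a reaction energy of -5.4 kcal/mol in electronic energy between the minima at the two ends of the path at ωB97M-V/def2-TZVP//B3LYP-D3(BJ)/def2-SVP in the gas phase for the trifluoromethyl member, with a reaction energy of -4.3 kcal/mol in electronic energy between the minima at the two ends of the path at ωB97M-V/def2-TZVP//B3LYP-D3(BJ)/def2-SVP in the gas phase for the difluoromethyl member next to it. In the third set there is a reaction energy of -5.0 kcal/mol in electronic energy between the minima at the two ends of the path at ωB97M-V/def2-TZVP//B3LYP-D3(BJ)/def2-SVP in the gas phase for the ethyl member. Then comes a reaction energy of -5.4 kcal/mol in electronic energy between the minima at the two ends of the path at ωB97M-V/def2-TZVP//B3LYP-D3(BJ)/def2-SVP in the gas phase for the benzyl member. The set is complete with a reaction energy of -5.8 kcal/mol in electronic energy between the minima at the two ends of the path at ωB97M-V/def2-TZVP//B3LYP-D3(BJ)/def2-SVP in the gas phase for the cyclopropyl member.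

Does the reaction energy go along with the barrier here?

Among the seven members, in every pair that differs in both, the lower barrier in electronic energy above the minimum at the reactant end of the path at ωB97M-V/def2-TZVP//B3LYP-D3(BJ)/def2-SVP in the gas phase goes with the lower reaction energy between the minima at the two ends of the path; in three further pairs the barrier differs though the reaction energy does not.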